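`C[C:4]1=[C:2](C2CCCC2)[CH2:9][C:8](=[O:7])[CH2:3]1>>C[C:4]([C:2](C1CCCC1)=[CH2:9])=[CH2:3].[C-:8]#[O+:7]`

`C[C:4]1=[C:2](c2ccncc2)[CH2:9][C:8](=[O:7])[CH2:3]1>>C[C:4]([C:2](c1ccncc1)=[CH2:9])=[CH2:3].[C-:8]#[O+:7]`

Read from left to right, both reactions drawn here are of one class: each is a cheletropic loss of carbon monoxide from a cyclic ketone to a diene.

What stays the same in the cyclopentyl member and the 4-pyridyl member: each reactant is a five-membered cyclic ketone with one carbon-carbon double bond in its ring and a methyl group on one end of that double bond. Going round the ring by labels: C8 carries the carbonyl oxygen O7 and is bonded to C9 and C3; C9 is bonded to C2, C3 to C4, and C2 and C4 share the ring double bond. The methyl group is on C4. Two bonds break, C9-C8 and C3-C8, and no bond forms between atoms that start apart. C9-C2 and C4-C3 each rise to a double bond, C8-O7 rises to a triple bond, and C2-C4 drops to a single bond. C8 and O7 leave as carbon monoxide, in both reactions. The other product is an open-chain diene with methylene ends at C9 and C3, and the methyl group is still on C4. The one change is the group on C2: the cyclopentyl member has a saturated five-membered carbon ring there, the 4-pyridyl member a six-membered ring with one nitrogen, attached through the carbon opposite that nitrogen. Note the position: C2 is in neither breaking bond, and it is bonded directly to C9, an atom of C9-C8.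

The numbers compared are electronic energies in the gas phase; which barrier is the lower is said only for gaps over 1.0 kcal/mol; either member's barrier starts from the reactant at its lowest located minimum; one set of geometries, from B3LYP-D3(BJ)/def2-SVP, serves both levels.

At B3LYP-D3(BJ)/def2-SVP, the cyclopentyl member has a barrier of 56.4 kcal/mol and the 4-pyridyl member one of 55.9 kcal/mol; the gap, 0.5 kcal/mol, is too close to call.

The cyclopentyl member's barrier stands at 58.7 kcal/mol and the 4-pyridyl member's at 57.4 kcal/mol at ωB97M-V/def2-TZVP: the 4-pyridyl member has the lower one, by 1.3 kcal/mol.

Set against B3LYP-D3(BJ)/def2-SVP, ωB97M-V/def2-TZVP moves the cyclopentyl member's barrier by +2.3 kcal/mol and the 4-pyridyl member's by +1.5 kcal/mol; with its sign, as the 4-pyridyl member's barrier less the cyclopentyl member's, the gap reads -0.5 kcal/mol and then -1.3 kcal/mol: a move of 0.8 kcal/mol.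

Over 320 counted pairs, made of 264 reactions of this class, by size, the median move is 2.5 kcal/mol for a barrier and 0.4 kcal/mol for a gap, and eight gaps of ten move by 0.8 kcal/mol or less; among the 131 pairs with a called gap at B3LYP-D3(BJ)/def2-SVP the order is the same at ωB97M-V/def2-TZVP for 107, the other way round for none and too close to call for 24; this pair is one of those counted.

For a further pair of this class, what the gap is at B3LYP-D3(BJ)/def2-SVP serves as the estimate at ωB97M-V/def2-TZVP, and 0.8 kcal/mol is what eight of ten keep within; the barriers themselves move at least twice as far: 2.5 kcal/mol in the median against 0.4 kcal/mol; what is counted is how the change of level carries through a pair, not the error of either level.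

Worked on this pair: a move of 0.8 kcal/mol, within the 0.8 kcal/mol that eight of ten keep; too close to call at B3LYP-D3(BJ)/def2-SVP, the pair's order is called at ωB97M-V/def2-TZVP: the 4-pyridyl member has the lower barrier.

How often such an estimate holds was counted on some computed cases of the class; for further cases it may hold less often.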